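I look at the ring and its groups. `C[C@H:9]1[CH:2]=[C:1](CC#N)[CH2:4][S:8]1(=O)=O` is a five-membered ring of S8, C9, C2, C1 and C4. S8 carries two oxygens. C9 carries a methyl group and one hydrogen. C4 is a methylene end with two hydrogens. C1 carries the cyanomethyl group and is double-bonded to C2. So the methyl group stands on a carbon bound to sulfur, and the cyanomethyl group stands next to the other such carbon.

What must happen? Sulfur dioxide leaves. C9-S8 breaks and C4-S8 breaks. C9-C2 rises to a double bond, C1-C4 rises to a double bond, and C2-C1 drops to a single bond. The ring opens to a diene with the cyanomethyl group on C1.

Here is the fork. One path is `C[C@H:9]1[CH:2]=[C:1](CC#N)[CH2:4][S:8]1(=O)=O>>C/[CH:9]=[CH:2]/[C:1](CC#N)=[CH2:4].O=[S:8]=O`. The other is `C[C@H:9]1[CH:2]=[C:1](CC#N)[CH2:4][S:8]1(=O)=O>>C/[CH:9]=[CH:2]\[C:1](CC#N)=[CH2:4].O=[S:8]=O`. The bonds are the same on both paths. The two products differ at the double bond between C9 and C2, and the names say how: E-alkene and Z-alkene.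

What would one expect from the structures alone? The forecaster pictured C4 and C9 turning in a disrotatory sense as both carbon-sulfur bonds broke. The forecaster reasoned that the methyl group on C9 would turn outward on the way to the E-alkene and inward on the way to the Z-alkene. The forecaster reasoned that the inward methyl group would be swept toward the inner hydrogen on C4 and would carry a penalty in the transition state. It thought that the outward turn would carry no such penalty. It judged that the cyanomethyl group would act on both paths alike. The forecaster expected that the E-alkene path would have the lower barrier. It expected that the gap would be the price of one inward methyl group set against one inward hydrogen.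

Now I need energies. Unless something else is named, an energy here is an electronic energy at ωB97M-V/def2-TZVP on geometries from B3LYP-D3(BJ)/def2-SVP in the gas phase, and a barrier is counted from the reactant at its lowest located minimum. On the two barriers, the blind forecast that the E-alkene path would have the lower barrier holds: the barrier in electronic energy above the reactant at its lowest located minimum at ωB97M-V/def2-TZVP//B3LYP-D3(BJ)/def2-SVP in the gas phase on the Z-alkene path, 38.4 kcal/mol, is higher than that on the E-alkene path, 32.7 kcal/mol. The blind forecast of 2.5 kcal/mol for the gap by which the E-alkene path would lie below the other, both barriers taken in electronic energy above the reactant at its lowest located minimum at ωB97M-V/def2-TZVP//B3LYP-D3(BJ)/def2-SVP in the gas phase, came out 3.2 kcal/mol too small.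

I fix the gap now: the barrier in electronic energy above the reactant at its lowest located minimum at ωB97M-V/def2-TZVP//B3LYP-D3(BJ)/def2-SVP in the gas phase of the Z-alkene path lies 5.7 kcal/mol above that of the E-alkene path. The E-alkene path is favoured over the Z-alkene path, of the paths computed.

Next I go to the transition states and ask what separates them. Bond orders are Wiberg bond orders in the IAO basis and charges are IAO charges, at B3LYP-D3(BJ)/def2-SVP. The transition state is central in both paths. On the E-alkene path I read lengths of 2.46 Å for C9-S8 and 2.14 Å for C4-S8 at the E-alkene transition state. C9-S8 is further along than C4-S8 at the E-alkene transition state. On the Z-alkene path I read lengths of 2.48 Å for C9-S8 and 2.24 Å for C4-S8 at the Z-alkene transition state.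

Now I set the two side by side. The two paths are about the same in the C9-S8 distance, the charge on C9 and the charge on C4, all at the transition state. I spend my attention on what differs. One difference lies in the bond to the methylene end: C4-S8 at the E-alkene transition state, 2.14 Å, is shorter than that bond at the Z-alkene transition state, 2.24 Å. Another lies at sulfur: the charge on S8 at the Z-alkene transition state, 1.48 e, is more negative than that at the E-alkene transition state, 1.51 e.

Does the barrier go with the C4-S8 distance at the transition state?

In this pair the lower barrier in electronic energy above the reactant at its lowest located minimum at ωB97M-V/def2-TZVP//B3LYP-D3(BJ)/def2-SVP in the gas phase goes with the shorter C4-S8 distance at the transition state.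

Now the reaction energies. The reaction energy in electronic energy between the separate, relaxed molecules of the two sides at ωB97M-V/def2-TZVP//B3LYP-D3(BJ)/def2-SVP in the gas phase on the E-alkene path, 16.1 kcal/mol, is lower than that on the Z-alkene path, 20.6 kcal/mol.

One last pair of barriers remains, from the method that supplied the geometries. The barrier in electronic energy above the reactant at its lowest located minimum at B3LYP-D3(BJ)/def2-SVP in the gas phase on the E-alkene path, 19.3 kcal/mol, is lower than that on the Z-alkene path, 23.6 kcal/mol.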